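`Cl[C:6]1=[CH:3]C[CH:1]=[CH:7]1.O=C[C:8](Br)=[CH2:2]`

Seeing the two structures, the forecaster thought at once of a cycloaddition in which a ring diene adds across the double bond of a bromo aldehyde. I am writing down its reasoning before any number, to keep the two apart.

The forecaster reasoned that the aldehyde group next to the C2-C8 double bond should activate that bond, and that the bromine on C8 should add to this. It reasoned that the diene, tied into its five-membered ring, would already have the arrangement it needs. The forecaster concluded that the climb should stay low enough for both new bonds to be long at the top, with the diene only partly rearranged, so that the transition state would be early. For the two lengths, the forecaster argued that the methylene end C2 should be the better site for bonding. It thought that C8, bearing both the bromine and the formyl group, would bond with a delay. The forecaster expected C3-C2 to be the shorter contact and C1-C8 the longer one.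

Now the bookkeeping, read off the drawn structures. To fix the names, partner A is `Cl[C:6]1=[CH:3]C[CH:1]=[CH:7]1`, which bears C1, C3, C6 and C7, and partner B is `[CH2:2]=[C:8](Br)C=O`, which bears C2 and C8. C3-C2 forms and C1-C8 forms. C6-C7 rises to a double bond, the one that keeps the chlorine on C6. C3-C6 drops to a single bond, C7-C1 drops to a single bond, and C2-C8 drops to a single bond. The reacting atoms form a ring of six at the transition state, and the approach treated here is the exo one with the s-cis aldehyde.

Geometry of the saddle point next. The optimised structure has C3-C2 measuring 1.99 Å at the transition state. On this contact, the forecast of 2.12 Å for C3-C2 came out 0.13 Å too long, which counts as a hit. The other new bond appears with C1-C8 measuring 2.80 Å. The forecast of 2.48 Å for C1-C8 came out 0.32 Å too short. For reference, the path ends with C3-C2 measuring 1.56 Å at the product end of the path and C1-C8 measuring 1.57 Å. The vibration that carries the system over the top is a single imaginary frequency of 449i cm-1, and of the stretching of the two forming bonds in the imaginary mode, C3-C2 makes up 92%.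

How high is the climb? A note on conventions: barriers are counted from the separated molecules; unless something else is named they are given in electronic energy, in the gas phase, at M06-2X/def2-TZVP//B3LYP-D3(BJ)/def2-SVP. At the geometry level I have the splitting into parts: the 11.4 kcal/mol of electronic energy to distort partner A, the 9.8 kcal/mol of electronic energy to distort partner B and the electronic interaction energy of -19.2 kcal/mol between them add up to the barrier of 2.0 kcal/mol in electronic energy above the separated molecules at B3LYP-D3(BJ)/def2-SVP in the gas phase. The number to keep for later use is a 9.3 kcal/mol barrier in electronic energy above the separated molecules at M06-2X/def2-TZVP//B3LYP-D3(BJ)/def2-SVP in the gas phase. As to its height, the blind forecast of 15.0 kcal/mol for the barrier in electronic energy above the separated molecules at M06-2X/def2-TZVP//B3LYP-D3(BJ)/def2-SVP in the gas phase came out 5.7 kcal/mol too high. The other side of the profile is a -29.0 kcal/mol reaction energy in electronic energy between the separate, relaxed molecules of the two sides at M06-2X/def2-TZVP//B3LYP-D3(BJ)/def2-SVP in the gas phase.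

What is left is how far the bonding has come at the top. One definition is needed: the bond orders are of Wiberg's kind, in the IAO basis, at B3LYP-D3(BJ)/def2-SVP. In the calculation C3-C2 stands at 49% of its change in bond order at the transition state, while C1-C8 stands at 15% of its change in bond order. Within the old double bonds I note a C3-C6 bond order of 1.34, a C7-C1 bond order of 1.56 and a C2-C8 bond order of 1.41. On average the two forming bonds stand at 32% of their change in bond order. Regarding the position along the path, the blind forecast that the transition state would be early holds: this is an early transition state.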